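`C[N+:5](=[CH2:1])[N-:9]C(=O)C(F)(F)F.C[C:2](CO)=[CH2:6]>>C[N:5]1[CH2:1][C@@:2](C)(CO)[CH2:6][N:9]1C(=O)C(F)(F)F`

`C[N+:5](=[CH2:1])[N-:9]C(=O)C(F)(F)F.CO[C:2](C)=[CH2:6]>>CO[C@@:2]1(C)[CH2:1][N:5](C)[N:9](C(=O)C(F)(F)F)[CH2:6]1`

The two reactions shown share their class: either one, taken from left to right as drawn, is a 1,3-dipolar cycloaddition of an azomethine imine to an alkene.

The two structures differ at one place: the group on C2 is hydroxymethyl in the hydroxymethyl member and methoxy in the methoxy member. The left-hand side of each reaction holds two molecules. One is the azomethine imine, the same in both members: C1 is a methylene carbon double-bonded to N5, N5 carries a methyl group and a formal positive charge, and N9, bonded to N5, carries a trifluoroacetyl group and a formal negative charge. The other is the alkene, with a double bond between C2 and the methylene carbon C6; C2 also bears a methyl group and the varied group. The right-hand side of each reaction is one neutral molecule with a five-membered ring. Its ring runs N5, C1, C2, C6, N9 and closes on N5. Two bonds form, C1-C2 and N9-C6. C1-N5 drops to a single bond, and C2-C6 drops to a single bond. The formal charges on N5 and N9 are gone. The varied group sits on C2, an atom whose bonds change, on both sides of each reaction. In the hydroxymethyl member a carbon of the group is bonded to C2 and its oxygen stands one atom off from C2. In the methoxy member the oxygen of the group is bonded to C2 directly and its methyl carbon stands one atom off.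

One definition serves both members: right-hand side less left-hand side, taken between the separate, relaxed molecules of the two sides; the four numbers rest on the structures optimised at B3LYP-D3(BJ)/def2-SVP, on which the harmonic frequencies are computed at the same level; lower means further towards the negative; at 1.0 kcal/mol or less apart, two reaction energies are too close to call; only the kind of energy changes; level and medium stay B3LYP-D3(BJ)/def2-SVP and the gas phase; free energy is meant at 298.15 K, with each molecule as an ideal gas at 1 atm; both reactions join two molecules into one; the entropy lost with the free motion of two molecules enters only the free energy, with a plus sign. Taken in electronic energy, the reaction energy is -43.4 kcal/mol in the hydroxymethyl member's case and -38.2 kcal/mol in the methoxy member's; the hydroxymethyl member's reaction energy is the lower of the two, by 5.2 kcal/mol. In free energy the reaction energy of the hydroxymethyl member is -24.1 kcal/mol and that of the methoxy member -19.1 kcal/mol; the hydroxymethyl member's reaction energy is the lower of the two, by 5.0 kcal/mol. The difference, the methoxy member's reaction energy less the hydroxymethyl member's, is what a formal exchange would cost or give: the methoxy member's reaction forwards together with the hydroxymethyl member's backwards. The shifts from electronic energy to free energy are +19.3 kcal/mol (the hydroxymethyl member) and +19.1 kcal/mol (the methoxy member); with its sign, the difference is +5.2 kcal/mol before and +5.0 kcal/mol after the change, 0.2 kcal/mol apart. The count for this class covers 288 pairs built from 303 reactions: signs aside, the median is 18.9 kcal/mol for a reaction energy's shift and 0.5 kcal/mol for a difference's change, and 0.9 kcal/mol bounds the change in eight pairs out of ten; of 200 pairs with a lower member in electronic energy, that member is still the lower in free energy in 175, the other one in none, and the call is too close in 25; this pair was itself counted for the class. For one more pair from the class, the difference in electronic energy is kept as the estimate in free energy, with 0.9 kcal/mol either way covering eight cases out of ten; the lower member stays the lower in 175 of 200 pairs that can be ranked; a difference changes by 0.5 kcal/mol in the median, a reaction energy on its own shifts by 18.9 kcal/mol: at least twice as much; agreement between the two settings is counted; the accuracy of the harmonic treatment is a separate matter. In this pair the difference changes by 0.2 kcal/mol, within the rule's 0.9 kcal/mol; the hydroxymethyl member stays the lower member, in electronic energy and in free energy.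

How often such an estimate holds was counted on some computed cases of the class; for further cases it may hold less often.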